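`O=[C:1]1[C@@H]([CH3:2])C[NH:4]1`

The bonds that change lie in a ring of four atoms, C1, C2, H2 and N4, and that ring is the shape of the transition state. The whole step is `O=[C:1]1[C@@H]([CH3:2])C[NH:4]1>>O=[C:1]1[C@H](C[NH2:4])[CH2:2]1`. The reactant `[CH3:2][C@H]1C[NH:4][C:1]1=O` is a lactam with four ring atoms: the carbonyl carbon C1 is bonded to the ring nitrogen N4 and to a stereocentre, and that stereocentre carries the methyl carbon C2, one of whose hydrogens is H2. The product `[NH2:4]C[C@@H]1[CH2:2][C:1]1=O` is a ketone with three ring atoms, in which C1 is bonded to C2, and the nitrogen now stands outside the ring as a primary amine on a methylene group. Reading one drawing against the other gives four changes. C2-H2 breaks. N4-H2 forms. N4-C1 breaks, which opens the lactam ring. C2-C1 forms, which closes the new carbon ring. So a hydrogen goes from the methyl carbon to the nitrogen, and the carbonyl carbon exchanges its nitrogen neighbour for a carbon neighbour.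

Three things are open. How high does the energy stand at the top of the path? Where in the course of the four changes does that top lie? Does the hydrogen shift go along with the ring closure, or do the two come one after the other?

Two conventions are needed for what comes next. For the bonds, bond orders are Wiberg bond orders in the IAO basis and charges are IAO charges. For the energies, barriers are counted from the minimum at the reactant end of the path; unless something else is named they are given in electronic energy, in the gas phase, at B3LYP-D3(BJ)/def2-SVP.

The place of the top is taken up as the opening question of the three: the transition state comes at 30% of the stretch of the path in which the bonds change. At that place the thing to look at is H2, held between C2 and N4, and beside it the two bonds at the carbonyl carbon C1. In the computed path, 30% into the stretch of the path in which the bonds change, the electronic energy at B3LYP-D3(BJ)/def2-SVP in the gas phase stands at 92.4 kcal/mol above the minimum at the reactant end of the path; C2-C1 is 2.20 Å long (bond order 0.18), N4-H2 is 1.10 Å long (0.66), C2-H2 is 1.88 Å long (0.20), N4-C1 is 1.66 Å long (0.68). The climb to this structure is a barrier in electronic energy above the minimum at the reactant end of the path at B3LYP-D3(BJ)/def2-SVP in the gas phase that comes to 92.4 kcal/mol. A single-point energy on the same geometries yields a barrier in electronic energy above the minimum at the reactant end of the path at ωB97M-V/def2-TZVP//B3LYP-D3(BJ)/def2-SVP in the gas phase that comes to 89.7 kcal/mol.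

The sequence of the hydrogen shift and the ring closure is the next question. As for the two bonds to H2, along the path C2-H2 and N4-H2 change together. As for the new ring bond, along the path N4-H2 changes before C2-C1.

What remains to be followed toward the product end is the pair of bonds at C1, the one to the nitrogen and the one to the former methyl carbon. On the far side of the top, 74% into the stretch of the path in which the bonds change, the electronic energy at B3LYP-D3(BJ)/def2-SVP in the gas phase stands at 71.5 kcal/mol above the minimum at the reactant end of the path; C2-C1 is 1.78 Å long (bond order 0.75), N4-H2 is 1.02 Å long (0.91), C2-H2 is 2.59 Å long (0.00), N4-C1 is 1.90 Å long (0.37).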